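The forecaster thought of two hydrogens handed over at once inside a ring. I retell that reasoning before I look at any number.

My own reading of the drawings comes next. The reactants are `CC(C)=[C:9]=[O:6]` and `N/[CH:5]=[N:8]/[H]`. The products are `CC(C)=[CH:9][OH:6]` and `N[C:5]#[N:8]`. C9-H5 forms. O6-H8 forms. C5-H5 breaks. N8-H8 breaks. The reacting atoms form a ring of six atoms at the transition state.

Now the reasoning toward a barrier. The forecaster reasoned that the central carbon of the ketene would be the natural site for a hydride-like hydrogen. It reasoned that the oxygen would be the natural site for a proton. The forecaster concluded that the two transfers should be electronically matched. The forecaster argued that the amino group on C5 would feed electron density into that carbon and should make the loss of H5 cheaper. The forecaster judged that breaking a bond from a trigonal carbon to hydrogen would be the expensive part. It reasoned that the ring would require the ketene to bend out of its linear arrangement. From these costs the forecaster inferred its guess for the barrier.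

For the geometry the forecaster pictured the transfer of H5 as caught in the middle between its two carbons. It expected the breaking bond at C5 to be stretched and the new bond to C9 to be the longer of the two. The forecaster concluded that the transition state would be central.

The RGD1 data set reports no path followed from this saddle point at a DFT level; it assigned the saddle point to this reaction with a trained classifier. The saddle point and the energies are the set's: electronic energies at B3LYP-D3/TZVP in the gas phase, each side as the set optimised it, each molecule on its own. Ours, at B3LYP-D3(BJ)/def2-SVP on the set's geometries, are the bond orders (Wiberg, IAO basis) and the IAO charges.

I take H5 and its two carbons. The optimised saddle point has C5-H5 at 1.46 Å at the transition state. On that breaking bond, the forecast of 1.35 Å for C5-H5 was 0.11 Å too short, which counts as a hit. I commit to that and turn to the other side of H5. There the geometry shows C9-H5 at 1.26 Å. The forecast of 1.45 Å for C9-H5 was 0.19 Å too long.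

Next, H8. The same structure has N8-H8 at 1.15 Å and O6-H8 at 1.37 Å.

How far has each bond come? For the pair at H5: C5-H5 has made 63% of its change in bond order, and C9-H5 has made 61% of its change in bond order. For the pair at H8: N8-H8 has made 35% of its change in bond order, and O6-H8 has made 33% of its change in bond order. On average the four forming and breaking bonds stand at 48% of their change in bond order. As to where the saddle point sits between the two sides, the blind forecast that the transition state would be central holds: the transition state is central.

Now the energies. Between the two sides the calculation finds a 1.2 kcal/mol reaction energy. For the way back there is a reverse barrier above the separate products that comes to 33.1 kcal/mol. The forward climb comes out as a barrier above the separate reactants that comes to 34.3 kcal/mol. Set against this number, the blind forecast of 28.0 kcal/mol for the barrier was 6.3 kcal/mol too low.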